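Seeing `CC(=O)NOC(N)=O` beside `CC(=O)O[C@@]1(N)NO1`, the forecaster thought of what the product gives up. It reasoned that the stabilisation of the amide group and that of the carbamate group would both be lost. It reasoned further that a three-membered ring with a weak oxygen-nitrogen bond would have to be built in their place. The product should therefore lie at a much greater energy than the starting molecule.

What has to happen can be read from the drawn structures. The labelled reaction is `C[C:3](=O)[NH:7]O[C:1](N)=[O:5]>>C[C:3](=O)[O:5][C@:1]1(N)O[NH:7]1`. The acetyl carbon C3 sits on the nitrogen N7 at the start and on the oxygen O5 at the end. N7-C3 breaks and C3-O5 forms. N7-C1 forms as well, and this closes a ring of three atoms made of C1, N7 and the oxygen that already links them. C1 keeps its amino group throughout.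

How high would the climb be? The forecaster argued that an acyl transfer through four centres would have to be organised along with a ring closure. With a product so costly, the barrier was expected to exceed that of an ordinary acyl transfer.

Where on the way would the saddle point lie? The forecaster reasoned that a costly product should give a transition state that looks like that product. It pictured C3 as already substantially bonded to O5. It thought that N7-C3 would be stretched but not gone, since the nitrogen would have to stay within reach of C1. The new bond to O5 should then be the shorter of the two.

Now the calculation, beginning with the geometry. At the saddle point the reacting atoms C1, O5, C3 and N7 form a ring of four atoms, and the vibration that carries the molecule across has a single imaginary frequency of 410i cm-1. Within that mode, N7-C3 makes up 50% of the stretching of the three forming and breaking bonds in the imaginary mode, and C3-O5 makes up 44% of the stretching of the three forming and breaking bonds in the imaginary mode.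

How close has the acetyl carbon come to its new oxygen? The optimised structure has C3-O5 measuring 1.91 Å at the transition state. On this distance, the forecast of 1.85 Å for C3-O5 was 0.06 Å too short, which counts as a hit.

How much has the old bond to nitrogen stretched? It starts as N7-C3 measuring 1.39 Å at the reactant end of the path, and the saddle point shows N7-C3 measuring 1.80 Å at the transition state. The forecast of 1.95 Å for N7-C3 was 0.15 Å too long, which counts as a hit. The guess that C3-O5 would be the shorter of the two bonds does not hold, however: at the saddle point it is the longer.

The ring-closing bond is the third to look at. The computed structure shows N7-C1 measuring 1.49 Å, and the finished ring has N7-C1 measuring 1.42 Å at the product end of the path.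

How far has each bond come in terms of bonding? A word on conventions belongs here: charges are IAO charges and bond orders are Wiberg bond orders in the IAO basis, at B3LYP-D3(BJ)/def2-SVP. By that count, N7-C1 has made 79% of its change in bond order at the transition state, while N7-C3 has made 56% of its change in bond order. For the acyl transfer to oxygen, C3-O5 has made 37% of its change in bond order. Across the set, the three forming and breaking bonds have made 57% of their change in bond order on average. As to the place of the saddle point along the path, the blind forecast that the transition state would be late does not hold: this is a central transition state.

What remains is the energy. For everything that follows, energies are given in electronic energy at ωB97M-V/def2-TZVP//B3LYP-D3(BJ)/def2-SVP in the gas phase, unless something else is named, and a barrier is counted from the minimum at the reactant end of the path. The two ends of the path are separated by a 39.8 kcal/mol reaction energy in electronic energy between the minima at the two ends of the path at ωB97M-V/def2-TZVP//B3LYP-D3(BJ)/def2-SVP in the gas phase. Crossing the four-membered saddle point takes a barrier of 72.2 kcal/mol in electronic energy above the minimum at the reactant end of the path at ωB97M-V/def2-TZVP//B3LYP-D3(BJ)/def2-SVP in the gas phase. Regarding that height, the blind forecast of 55.0 kcal/mol for the barrier in electronic energy above the minimum at the reactant end of the path at ωB97M-V/def2-TZVP//B3LYP-D3(BJ)/def2-SVP in the gas phase was 17.2 kcal/mol too low.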